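`C[N+:5](C)([O-:4])[CH2:7][C:3]#[C:8]C1OCCO1`

Look at the left-hand structure before anything else. N5 carries two methyl groups and a formal positive charge, and O4, bonded to it, carries a formal negative charge. The remaining bond on N5 goes to the methylene carbon C7. C7 is joined to C3, and C3 is triple-bonded to C8, which bears a five-membered ring with two oxygens. Here is the whole step: `C[N+:5](C)([O-:4])[CH2:7][C:3]#[C:8]C1OCCO1>>C[N:5](C)[O:4][C:8](C1OCCO1)=[C:3]=[CH2:7]`. As drawn, from left to right, this step is a [2,3] shift of propargylamine N-oxides to O-allenyl hydroxylamines.

What must change? Compare the two sides. C8-O4 forms. C7-N5 breaks. C3-C7 rises to a double bond. C8-C3 is drawn triple on the left and double on the right. The methyl groups stay on N5, and the ring stays on C8.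

The saddle point and the minima on both sides were optimised at B3LYP-D3(BJ)/def2-SVP, and every other level you meet today is a single point on those geometries. For the energies, the level is B3LYP-D3(BJ)/def2-SVP in the gas phase, the energies are given in electronic energy and a barrier is counted from the reactant at its lowest located minimum, unless something else is named. So what is open? How high is the barrier at the level of the optimisation? What does each other level give? And how far does each value stand from the first?

Begin with the level of the optimisation, where the calculation finds an 11.4 kcal/mol barrier above the reactant at its lowest located minimum, in electronic energy at B3LYP-D3(BJ)/def2-SVP in the gas phase. Your next single point yields a 12.1 kcal/mol barrier above the reactant at its lowest located minimum, in electronic energy at B3LYP/6-31G(d)//B3LYP-D3(BJ)/def2-SVP in the gas phase. Turn to another name, and you have a 13.8 kcal/mol barrier above the reactant at its lowest located minimum, in electronic energy at PBE0-D3(BJ)/def2-SVP//B3LYP-D3(BJ)/def2-SVP in the gas phase. That name with its other basis set brings a 16.6 kcal/mol barrier above the reactant at its lowest located minimum, in electronic energy at PBE0-D3(BJ)/def2-TZVP//B3LYP-D3(BJ)/def2-SVP in the gas phase. Then comes a 20.3 kcal/mol barrier above the reactant at its lowest located minimum, in electronic energy at M06-2X/6-31G(d)//B3LYP-D3(BJ)/def2-SVP in the gas phase. The final level gives a 20.7 kcal/mol barrier above the reactant at its lowest located minimum, in electronic energy at ωB97M-V/def2-TZVP//B3LYP-D3(BJ)/def2-SVP in the gas phase.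

Now the two ends of the path. What lies between reactant and product? Take the levels in the same order. You start from a reaction energy that comes to -22.1 kcal/mol between the reactant and the product, each at its lowest located minimum, in electronic energy at B3LYP-D3(BJ)/def2-SVP in the gas phase. Next stands a reaction energy that comes to -23.2 kcal/mol between the reactant and the product, each at its lowest located minimum, in electronic energy at B3LYP/6-31G(d)//B3LYP-D3(BJ)/def2-SVP in the gas phase. The third value is a reaction energy that comes to -21.8 kcal/mol between the reactant and the product, each at its lowest located minimum, in electronic energy at PBE0-D3(BJ)/def2-SVP//B3LYP-D3(BJ)/def2-SVP in the gas phase. The fourth is a reaction energy that comes to -17.5 kcal/mol between the reactant and the product, each at its lowest located minimum, in electronic energy at PBE0-D3(BJ)/def2-TZVP//B3LYP-D3(BJ)/def2-SVP in the gas phase. The fifth is a reaction energy that comes to -18.9 kcal/mol between the reactant and the product, each at its lowest located minimum, in electronic energy at M06-2X/6-31G(d)//B3LYP-D3(BJ)/def2-SVP in the gas phase. The sixth is a reaction energy that comes to -16.6 kcal/mol between the reactant and the product, each at its lowest located minimum, in electronic energy at ωB97M-V/def2-TZVP//B3LYP-D3(BJ)/def2-SVP in the gas phase.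

Back to the barriers, then. How far does each single point stand from the level of the optimisation? Go through them in turn. To begin, with B3LYP-D3(BJ)/def2-SVP as the reference, B3LYP/6-31G(d)//B3LYP-D3(BJ)/def2-SVP moves the barrier, counted from the reactant at its lowest located minimum, by no more than 0.7 kcal/mol, in electronic energy in the gas phase: the two values count as about the same. Second, with B3LYP-D3(BJ)/def2-SVP as the reference, PBE0-D3(BJ)/def2-SVP//B3LYP-D3(BJ)/def2-SVP gives a barrier, counted from the reactant at its lowest located minimum, that is 2.4 kcal/mol higher, in electronic energy in the gas phase. Third, with B3LYP-D3(BJ)/def2-SVP as the reference, PBE0-D3(BJ)/def2-TZVP//B3LYP-D3(BJ)/def2-SVP gives a barrier, counted from the reactant at its lowest located minimum, that is 5.2 kcal/mol higher, in electronic energy in the gas phase. Fourth, with B3LYP-D3(BJ)/def2-SVP as the reference, M06-2X/6-31G(d)//B3LYP-D3(BJ)/def2-SVP gives a barrier, counted from the reactant at its lowest located minimum, that is 8.9 kcal/mol higher, in electronic energy in the gas phase. Finally, with B3LYP-D3(BJ)/def2-SVP as the reference, ωB97M-V/def2-TZVP//B3LYP-D3(BJ)/def2-SVP gives a barrier, counted from the reactant at its lowest located minimum, that is 9.3 kcal/mol higher, in electronic energy in the gas phase.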